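How high is the barrier for this one ring closure? I take the step as drawn: `c1cc(cs1)-c1ccc(-c2noc(-c3c(OC[CH:4]=[CH2:1])[c:9]cc(c3)N)n2)cc1>>O1C[C@@H:4]([CH2:1])[c:9]2c1c(cc(c2)N)-c1nc(no1)-c1ccc(cc1)-c1ccsc1`. The drawing shows a five-membered ring closure by an aryl radical onto an allyl group. I read the reactant atom by atom. C9 carries the radical. The ring carbon next to C9 carries the ether oxygen. From that oxygen a methylene group leads to C4, and C4 is double-bonded to the terminal carbon C1. The amino group and the oxadiazole ring sit on other ring carbons, neither of them next to C9. Now the bonds. One bond forms, C4-C9. No bond breaks. C1-C4 becomes a single bond, and the product carries its radical on C1. The new ring holds the oxygen and shares an edge with the benzene ring. Two questions are open for me. How far apart are C4 and C9 at the transition state? How much has the double bond stretched there? I set the pictures side by side. The reactant has C1-C4 of length 1.32 Å at the reactant end of the path. The transition state has a C4-C9 distance of 2.32 Å at the saddle point, alongside C1-C4 at 1.34 Å at the transition state. The product has C4-C9 at 1.52 Å at the path's end, alongside C1-C4 at 1.48 Å at the end of the path. Now I turn to the energies. For these, numbers mean gas-phase electronic energy, counted from the starting minimum. Both energies and geometries were taken from OrbMol v2, which is a neural network potential. So, how high is it? The climb comes out as a barrier of 2.4 kcal/mol. And where does the step land? The closure comes with a -34.9 kcal/mol reaction energy, from one end of the path to the other. The barrier rests on a single starting conformer. The potential aims to copy ωB97M-V in def2-TZVPD.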